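`C[CH2:8][OH:1].COC[C:3](c1ccc(Br)cc1)=[O:5]>>C[CH:8]=[O:1].COC[C@H:3](c1ccc(Br)cc1)[OH:5]`

`C[CH2:8][OH:1].COC[C:3](COC)=[O:5]>>C[CH:8]=[O:1].COC[CH:3](COC)[OH:5]`

Each of the two reactions drawn here, read from left to right, is an uncatalysed transfer of two hydrogens from an alcohol to a carbonyl group.

The 4-bromophenyl member and the methoxymethyl member share one partner, ethanol. In it, C8 is the carbon bearing the oxygen O1, H8 is a hydrogen on C8, and H1 is the hydrogen on O1. The other partner is a ketone in each member, with C3 as the carbonyl carbon and O5 as its oxygen, and a methoxymethyl group stands on C3 in both ketones.

The bond changes are the same in each member. Two bonds break, H8-C8 and O1-H1, and two form, H8-C3 and H1-O5. C8-O1 rises to a double bond, and C3-O5 drops to a single bond.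

The one group that changes is the remaining group on C3. In the 4-bromophenyl member it is a benzene ring joined to C3 through a ring carbon, with bromine at the para position. In the methoxymethyl member it is another methoxymethyl group, joined to C3 through its methylene carbon. The changed group therefore stands directly on a reacting atom, the carbonyl carbon that takes up H8.

Ethanol ends as acetaldehyde in each member. The ketone ends as a secondary alcohol, with the former H8 on C3 and the former H1 on O5. The 4-bromophenyl member's alcohol is drawn as one stereoisomer at C3, and the methoxymethyl member's alcohol carries two methoxymethyl groups on C3.

Which barrier is the lower is said only for gaps over 1.0 kcal/mol; the kind of energy and the level stay the same throughout: electronic energy, at B3LYP-D3(BJ)/def2-SVP; either member's barrier starts from the separated molecules; each structure is the one optimised in the gas phase, with the solvent model added by a single-point calculation.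

In the gas phase the barrier is 21.6 kcal/mol for the 4-bromophenyl member and 17.5 kcal/mol for the methoxymethyl member, a gap of 4.1 kcal/mol with the methoxymethyl member as the lower.

The 4-bromophenyl member comes to a barrier of 22.7 kcal/mol in a conductor-like polarizable continuum model of toluene, the methoxymethyl member to one of 19.5 kcal/mol: the two lie 3.2 kcal/mol apart, and the methoxymethyl member has the lower barrier.

With the change of medium the 4-bromophenyl member's barrier moves by +1.1 kcal/mol and the methoxymethyl member's by +2.0 kcal/mol; the methoxymethyl member's barrier less the 4-bromophenyl member's makes a gap of -4.1 kcal/mol before the change and of -3.2 kcal/mol after, a move of 0.9 kcal/mol.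

Taking the counted pairs of the class together, 271 pairs of 267 reactions, the median size of a barrier's move is 1.4 kcal/mol, that of a gap's move 0.2 kcal/mol; 0.5 kcal/mol or less is the move of eight gaps in ten; 163 of the pairs have a gap that is called in the gas phase: in the conductor-like model of toluene the order is kept in 144 of these, turned round in none and too close to call in 19; the class's count takes in this pair too.

If a further pair of this class is in question, the gap in the conductor-like model of toluene is usually found within 0.5 kcal/mol of the gap in the gas phase; the barriers themselves move at least twice as far: 1.4 kcal/mol in the median against 0.2 kcal/mol; these numbers are on the change of medium alone, not on how true the continuum model is.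

Worked on this pair: a move of 0.9 kcal/mol, beyond the allowance of 0.5 kcal/mol; and the order stands: the lower barrier is the methoxymethyl member's in the gas phase and in the conductor-like model of toluene.

How often such an estimate holds was counted on some computed cases of the class; for further cases it may hold less often.

Outside that comparison, on the same geometries, the more reliable ωB97M-V/def2-TZVP gives gas-phase barriers of 29.7 kcal/mol for the 4-bromophenyl member and 26.9 kcal/mol for the methoxymethyl member.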